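The bonds to be made in `c1csc([C:6]#[N+:7][O-:8])c1.FC(F)(F)[CH:2]=[CH2:4]>>FC(F)(F)[C@H:2]1[C:6](c2cccs2)=[N:7][O:8][CH2:4]1` are C6-C2 and O8-C4. As drawn, from left to right, this step is a 1,3-dipolar cycloaddition of a nitrile oxide to an alkene.

Read from the drawing, C6 carries the thiophene ring and is joined to N7 by a triple bond, N7 bears a formal positive charge, and O8 bears a formal negative charge. On the other partner, the trifluoromethyl group stands on C2, and C4 is the methylene end of the double bond. C2-C4 drops to a single bond, and C6-N7 is drawn as a double bond in the product. The product ring holds C2, C6, N7, O8 and C4, with the thiophene ring on C6 and the trifluoromethyl group on C2.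

At the saddle point between the two sides, the reacting atoms form a ring of five atoms. That saddle point and the minima on both sides were optimised at B3LYP-D3(BJ)/def2-SVP, and each other level discussed here is a single point on those geometries. How high is the barrier at each level? What reaction energy belongs to each? And how far, and in which direction, does each barrier differ from the one at the level of the geometry?

For all that comes next, unless the sentence names something else, read every energy as electronic energy at B3LYP-D3(BJ)/def2-SVP in the gas phase and every barrier as measured from the separated molecules. The starting value is a barrier of 8.0 kcal/mol at B3LYP-D3(BJ)/def2-SVP in the gas phase, in electronic energy, above the separated molecules. Changing the basis set alone, the calculation arrives at a barrier of 11.7 kcal/mol at B3LYP-D3(BJ)/def2-TZVP//B3LYP-D3(BJ)/def2-SVP in the gas phase, in electronic energy, above the separated molecules. A change of functional on the same structures brings a barrier of 15.7 kcal/mol at M06-2X/def2-TZVP//B3LYP-D3(BJ)/def2-SVP in the gas phase, in electronic energy, above the separated molecules. The remaining functional returns a barrier of 15.1 kcal/mol at ωB97X-D/def2-TZVP//B3LYP-D3(BJ)/def2-SVP in the gas phase, in electronic energy, above the separated molecules.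

Now the reaction energies, level by level in the same order. The level of the geometry has a reaction energy of -43.8 kcal/mol at B3LYP-D3(BJ)/def2-SVP in the gas phase, in electronic energy, between the separate, relaxed molecules of the two sides. The change of basis set brings a reaction energy of -38.1 kcal/mol at B3LYP-D3(BJ)/def2-TZVP//B3LYP-D3(BJ)/def2-SVP in the gas phase, in electronic energy, between the separate, relaxed molecules of the two sides. The next single point yields a reaction energy of -46.0 kcal/mol at M06-2X/def2-TZVP//B3LYP-D3(BJ)/def2-SVP in the gas phase, in electronic energy, between the separate, relaxed molecules of the two sides. The remaining one comes to a reaction energy of -44.9 kcal/mol at ωB97X-D/def2-TZVP//B3LYP-D3(BJ)/def2-SVP in the gas phase, in electronic energy, between the separate, relaxed molecules of the two sides.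

That leaves the barrier at each single point, set against the barrier at the level of the geometry. For the change of basis set, with B3LYP-D3(BJ)/def2-SVP as the reference, B3LYP-D3(BJ)/def2-TZVP//B3LYP-D3(BJ)/def2-SVP gives a barrier, counted from the separated molecules, that is 3.7 kcal/mol higher, in electronic energy in the gas phase. For the second single point, with B3LYP-D3(BJ)/def2-SVP as the reference, M06-2X/def2-TZVP//B3LYP-D3(BJ)/def2-SVP gives a barrier, counted from the separated molecules, that is 7.7 kcal/mol higher, in electronic energy in the gas phase. For the third, with B3LYP-D3(BJ)/def2-SVP as the reference, ωB97X-D/def2-TZVP//B3LYP-D3(BJ)/def2-SVP gives a barrier, counted from the separated molecules, that is 7.1 kcal/mol higher, in electronic energy in the gas phase.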